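`COC(=O)[C:2](C(C)=O)=[N+:1]=[N-:6].C/[CH:3]=[CH:8]\[N+](=O)[O-]`

We begin with the ring of five reacting atoms at the saddle point, C2, N1, N6, C8 and C3, in the step `COC(=O)[C:2](C(C)=O)=[N+:1]=[N-:6].C/[CH:3]=[CH:8]\[N+](=O)[O-]>>COC(=O)[C@:2]1(C(C)=O)[N:1]=[N:6][C@H:8]([N+](=O)[O-])[C@@H:3]1C`. The step drawn here, read from left to right, is a 1,3-dipolar cycloaddition of a diazo compound to an alkene.

Let us go through the drawing atom by atom. C2 carries the ester group and the acetyl group, and it is bonded to N1, which in turn is bonded to N6. N1 bears the formal positive charge and N6 the formal negative one. On the alkene, C3 carries a methyl group and C8 carries the nitro group. Two bonds form, C2-C3 and N6-C8. C3-C8 drops to a single bond, and so does C2-N1. The drawn product has a ring of five atoms, in which N1 and N6 are joined by a double bond and C2 holds both carbonyl groups.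

What is open? How high does the saddle point stand above the separated molecules? What is the energy of the whole step? How far do these two numbers differ from one level to another?

The saddle point and the minima on both sides are optimised at B3LYP-D3(BJ)/def2-SVP, and each further level here is a single point on those geometries. We state our convention now: the level is B3LYP-D3(BJ)/def2-SVP in the gas phase, the energies are given in electronic energy and a barrier is counted from the separated molecules, unless something else is named. For the step as drawn, the calculation gives a 16.8 kcal/mol barrier at B3LYP-D3(BJ)/def2-SVP in the gas phase, in electronic energy, above the separated molecules. Across the whole step it gives a reaction energy of -16.4 kcal/mol at B3LYP-D3(BJ)/def2-SVP in the gas phase, in electronic energy, between the separate, relaxed molecules of the two sides.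

We keep the name of that level and change its basis set, which brings us to B3LYP-D3(BJ)/def2-TZVP. On those geometries we obtain a 21.5 kcal/mol barrier at B3LYP-D3(BJ)/def2-TZVP//B3LYP-D3(BJ)/def2-SVP in the gas phase, in electronic energy, above the separated molecules. Its value for the whole step is a reaction energy of -9.2 kcal/mol at B3LYP-D3(BJ)/def2-TZVP//B3LYP-D3(BJ)/def2-SVP in the gas phase, in electronic energy, between the separate, relaxed molecules of the two sides. Going from B3LYP-D3(BJ)/def2-SVP to B3LYP-D3(BJ)/def2-TZVP//B3LYP-D3(BJ)/def2-SVP, in electronic energy in the gas phase, raises the barrier, counted from the separated molecules, by 4.7 kcal/mol.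

Now another functional enters, and we take its two basis sets in turn, starting with M06-2X/6-31G(d). The calculation now has an 18.8 kcal/mol barrier at M06-2X/6-31G(d)//B3LYP-D3(BJ)/def2-SVP in the gas phase, in electronic energy, above the separated molecules. For the whole step we write down a reaction energy of -23.9 kcal/mol at M06-2X/6-31G(d)//B3LYP-D3(BJ)/def2-SVP in the gas phase, in electronic energy, between the separate, relaxed molecules of the two sides. Going from B3LYP-D3(BJ)/def2-SVP to M06-2X/6-31G(d)//B3LYP-D3(BJ)/def2-SVP, in electronic energy in the gas phase, raises the barrier, counted from the separated molecules, by 2.0 kcal/mol.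

Its partner in this pair is M06-2X/def2-TZVP. On the same geometries we obtain a 24.1 kcal/mol barrier at M06-2X/def2-TZVP//B3LYP-D3(BJ)/def2-SVP in the gas phase, in electronic energy, above the separated molecules. The two sides of the step are separated by a reaction energy of -16.2 kcal/mol at M06-2X/def2-TZVP//B3LYP-D3(BJ)/def2-SVP in the gas phase, in electronic energy, between the separate, relaxed molecules of the two sides. Going from B3LYP-D3(BJ)/def2-SVP to M06-2X/def2-TZVP//B3LYP-D3(BJ)/def2-SVP, in electronic energy in the gas phase, raises the barrier, counted from the separated molecules, by 7.3 kcal/mol.

One functional remains, in ωB97X-D/def2-SVP. On the board we add a 20.1 kcal/mol barrier at ωB97X-D/def2-SVP//B3LYP-D3(BJ)/def2-SVP in the gas phase, in electronic energy, above the separated molecules. Beneath it goes a reaction energy of -23.2 kcal/mol at ωB97X-D/def2-SVP//B3LYP-D3(BJ)/def2-SVP in the gas phase, in electronic energy, between the separate, relaxed molecules of the two sides. Going from B3LYP-D3(BJ)/def2-SVP to ωB97X-D/def2-SVP//B3LYP-D3(BJ)/def2-SVP, in electronic energy in the gas phase, raises the barrier, counted from the separated molecules, by 3.3 kcal/mol.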